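How high is the barrier when this sulfine adds to this alkyne, and how far does that number depend on the calculation behind it?

Start with the groups that sit on the reacting atoms in `Clc1ccc(/[CH:5]=[S+:2]/[O-:3])cc1.CC(=O)[C:9]#[CH:4]>>CC(=O)[C:9]1=[CH:4][O:3][S:2][C@H:5]1c1ccc(Cl)cc1`. As drawn, from left to right, this step is a 1,3-dipolar cycloaddition of a sulfine (a thiocarbonyl oxide) to an alkyne.

In the sulfine `[O-:3]/[S+:2]=[CH:5]/c1ccc(Cl)cc1`, the carbon C5 carries one hydrogen and a para-chlorophenyl ring, and it is doubly bonded to the sulfur S2. S2 in turn carries the oxygen O3. As drawn, S2 bears a formal positive charge and O3 a formal negative charge, on neighbouring atoms of the chain C5, S2, O3.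

In the alkyne `[CH:4]#[C:9]C(C)=O`, the triple bond joins C9 and C4. C4 is the terminal carbon and carries a hydrogen. C9 carries an acetyl group and no hydrogen.

Now pair the ends. The chain offers C5 at one end and O3 at the other, and the alkyne offers C9 and C4. The labels say that C5 meets C9 and O3 meets C4: the carbon with the aryl ring joins the carbon with the acetyl group, and the oxygen joins the carbon with the hydrogen.

Two bonds form in this step: C5-C9 and O3-C4. C5-S2 drops to a single bond, and C9-C4 drops to a double bond. O3-S2 is drawn single on both sides of the arrow. At the saddle point the reacting atoms form a ring of five atoms.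

The product `CC(=O)[C:9]1=[CH:4][O:3][S:2][C@H:5]1c1ccc(Cl)cc1` holds a new five-membered ring with no formal charges. C5 is now a stereocentre, and C4 bears O3 and its hydrogen.

Counted from the complex of the two partners: electronic energies, gas phase, geometries from B3LYP-D3(BJ)/def2-SVP throughout. From the separated molecules this step's barrier at B3LYP-D3(BJ)/def2-SVP reads 1.8 kcal/mol; they first bind to a complex 10.2 kcal/mol below them, and from that complex the barriers here are counted. Keep basis-set superposition in mind: with a double-zeta basis, partners that sit close use each other's basis functions, so the complex and the saddle point both come out a few kcal/mol too low relative to the separated molecules. From B3LYP-D3(BJ)/def2-SVP to B3LYP-D3(BJ)/def2-TZVP this step's barrier goes from 12.0 kcal/mol to 17.6 kcal/mol: by +5.6 kcal/mol. The 613 steps of its class computed alike show +5.1 kcal/mol in the median for that change, eight of ten between +3.9 kcal/mol and +6.0 kcal/mol: this step lies inside that span. The barrier at B3LYP-D3(BJ)/def2-SVP with the class's median added came within 1.2 kcal/mol of the barrier at B3LYP-D3(BJ)/def2-TZVP in eight of ten or more of these steps: allow for as much on a next step of the class. For this step the sum is 17.1 kcal/mol and the barrier at B3LYP-D3(BJ)/def2-TZVP 17.6 kcal/mol: 0.5 kcal/mol apart, within the allowance; taken as it is, the barrier at B3LYP-D3(BJ)/def2-SVP misses that at B3LYP-D3(BJ)/def2-TZVP by 5.6 kcal/mol; this step is itself among the 613 steps counted.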